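A: The bonds to make and break stand in `CC[C:9]#[N+:6][CH-:8][C:7]1=[C:3]([CH3:1])CCCC1>>CC/[CH:9]=[N:6]/[CH:8]=[C:7]1/CCCC[C:3]1=[CH2:1]`: H1-C9 forms and H1-C1 breaks.

B: H1 moves from C1, the methyl carbon on ring atom C3, to C9, the carbon that carries the ethyl group.

A: The step drawn here, read from left to right, is a [1,6] shift of hydrogen from a methyl group, cis to the dipole on the far carbon of the vinyl group, to the nitrile carbon of a C-vinyl nitrile ylide, giving a 2-azatriene.

B: What else has to change between the two ends?

A: Read along the drawn structures. C1-C3 rises to a double bond, C3-C7 drops to a single bond, C7-C8 rises to a double bond, and N6-C9 drops from a triple to a double bond. The formal charges on N6 and C8 are gone in the product. The six-membered ring stays, with C3 and C7 among its atoms, and C3 now bears a methylene group.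

B: Where does the geometry come from?

A: The saddle point and the minima on both sides were optimised at B3LYP-D3(BJ)/def2-SVP in the gas phase. Every other level here is a single point on those geometries.

B: Then the open questions. How high is the saddle point above the reactant, how much energy does the step give off, and how far do those numbers differ from level to level?

A: Start at the geometry's own level. What follows is electronic energy at B3LYP-D3(BJ)/def2-SVP in the gas phase, with each barrier counted from the reactant at its lowest located minimum, wherever nothing else is named. In the calculation, carrying H1 from C1 to C9 meets a 13.9 kcal/mol barrier at B3LYP-D3(BJ)/def2-SVP in the gas phase, in electronic energy, above the reactant at its lowest located minimum.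

B: And the two ends of the step?

A: The optimised structures give a reaction energy of -20.6 kcal/mol at B3LYP-D3(BJ)/def2-SVP in the gas phase, in electronic energy, between the reactant and the product, each at its lowest located minimum.

B: Change only the basis set now. What comes out for the saddle point?

A: On those geometries the calculation gives a 14.0 kcal/mol barrier at B3LYP-D3(BJ)/6-31G(d)//B3LYP-D3(BJ)/def2-SVP in the gas phase, in electronic energy, above the reactant at its lowest located minimum. For the two ends it yields a reaction energy of -21.7 kcal/mol at B3LYP-D3(BJ)/6-31G(d)//B3LYP-D3(BJ)/def2-SVP in the gas phase, in electronic energy, between the reactant and the product, each at its lowest located minimum.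

B: Set that against the geometry's own level.

A: Going from B3LYP-D3(BJ)/def2-SVP to B3LYP-D3(BJ)/6-31G(d)//B3LYP-D3(BJ)/def2-SVP, in electronic energy in the gas phase, moves the barrier, counted from the reactant at its lowest located minimum, by 0.1 kcal/mol: the two values count as about the same.

B: Now change the functional and keep that basis set. What stands at the saddle point?

A: On the same geometries the saddle point shows a 16.0 kcal/mol barrier at M06-2X/6-31G(d)//B3LYP-D3(BJ)/def2-SVP in the gas phase, in electronic energy, above the reactant at its lowest located minimum. The two ends come to a reaction energy of -24.0 kcal/mol at M06-2X/6-31G(d)//B3LYP-D3(BJ)/def2-SVP in the gas phase, in electronic energy, between the reactant and the product, each at its lowest located minimum.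

B: And against the geometry's own level?

A: Going from B3LYP-D3(BJ)/def2-SVP to M06-2X/6-31G(d)//B3LYP-D3(BJ)/def2-SVP, in electronic energy in the gas phase, raises the barrier, counted from the reactant at its lowest located minimum, by 2.1 kcal/mol.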